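Both molecules on the left are the same ketene, and in each the carbon next to the central ketene carbon carries a methoxy group and a methyl group: `CO[C:7](C)=[C:5]=O.COC(C)=[C:2]=[O:6]>>CO/C(C)=[C:2]1/[C@@:7](C)(OC)[C:5](=O)[O:6]1`. The step drawn here, read from left to right, is a [2+2] cycloaddition of two ketenes to a 4-alkylidene beta-lactone (the diketene type).

The labels tell the two copies apart. In one copy the reacting atoms are C7, the carbon with the methoxy and methyl groups, and C5, the central ketene carbon to which it is double-bonded. In the other copy they are the central ketene carbon C2 and its oxygen O6, also joined by a double bond, and here the carbon with the methoxy and methyl groups has no label. The right side is a single molecule that contains a four-membered ring. Two bonds form: C7-C2 links the substituted carbon of one ketene to the central carbon of the other, and C5-O6 links the central carbon of the copy that holds C7 to the oxygen of the other. No bond breaks outright. C7-C5 drops to a single bond, and C2-O6 drops to a single bond. C5 is now the carbonyl carbon of a lactone, with O6 as the ring oxygen beside it. C7 is now a quaternary carbon, drawn with a defined configuration. The double bond at C2 to the unlabelled carbon now stands outside the ring.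

The geometries, the harmonic frequencies and the energies all come from one level, B3LYP-D3(BJ)/def2-SVP in the gas phase; both reaction energies are differences between the separate, relaxed molecules of the two sides, product side less reactant side; the class is one in which two molecules become one; each species counts as an ideal gas at 1 atm, 298.15 K. The correction of this step is +18.8 kcal/mol: its reaction energy is -52.7 kcal/mol in electronic energy and -33.9 kcal/mol in free energy. +15.7 kcal/mol is the entropy term by itself: two freely moving molecules have become one, which trades translation and rotation for vibration; the remaining +3.1 kcal/mol of the correction comes from zero-point energy and thermal enthalpy. Over all 22,021 computed steps in which two molecules become one, whatever their class, none larger than 28 non-hydrogen atoms, +18.1 kcal/mol is the median correction, and from +16.1 kcal/mol to +19.7 kcal/mol lie four in five; a step of an unknown class can go by this: add 18.1 kcal/mol to its electronic reaction energy, give or take 2.0 kcal/mol. The margin is too narrow for some kinds of joining, though, whose correction is only about 15 kcal/mol. In this one class 134 steps are counted: median correction +17.4 kcal/mol, four fifths of them between +16.9 kcal/mol and +18.1 kcal/mol; this step lies over that range. To estimate the reaction energy in free energy of a further step of this class, add 17.4 kcal/mol to its electronic reaction energy and allow 0.7 kcal/mol (how far that range reaches from its median); what the margin covers is the correction's spread, not the error of a reaction energy. On this step the coarser rule gives -34.6 kcal/mol against -33.9 kcal/mol computed: 0.7 kcal/mol apart, inside the coarser rule's margin of 2.0 kcal/mol. The class's rule yields -52.7 kcal/mol plus 17.4 kcal/mol, that is -35.3 kcal/mol, and leaves 1.4 kcal/mol to the computed -33.9 kcal/mol: outside the class's margin of 0.7 kcal/mol; of the two the rule by the count of molecules lands nearer.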